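`C[C:6]#[N+:7][O-:3].C[C:5](C(F)F)=[O:8]`

The ring of five atoms in which the bonds change at the saddle point, C6, N7, O3, C5 and O8, belongs to the step `C[C:6]#[N+:7][O-:3].C[C:5](C(F)F)=[O:8]>>C[C:6]1=[N:7][O:3][C@@:5](C)(C(F)F)[O:8]1`. The step drawn here, read from left to right, is a 1,3-dipolar cycloaddition of a nitrile oxide to a carbonyl group.

On the left, C6 carries a methyl group and is drawn triply bonded to N7. N7 bears a formal positive charge and is joined to O3, which bears a formal negative charge. In the partner, C5 carries a methyl group and a difluoromethyl group and is doubly bonded to O8. Two bonds form: C6-O8 and O3-C5. The chain of C6, N7 and O3 thus takes up both ends of the carbonyl group by its own two ends. In the product, O8-C5 drops to a single bond, C6-N7 is drawn as a double bond, and neither N7 nor O3 carries a formal charge. C5 now bears the methyl group, the difluoromethyl group, O3 and O8.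

How high does the saddle point stand above the separated molecules? How far does that figure differ from one level of theory to another on unchanged structures? And what energy lies between the two sides of the step?

The saddle point and the minima on both sides were optimised at B3LYP-D3(BJ)/def2-SVP, and every other level named here is a single point on those structures. The level is B3LYP-D3(BJ)/def2-SVP in the gas phase, the energies are given in electronic energy and a barrier is counted from the separated molecules, unless something else is named. The calculation finds a 7.1 kcal/mol barrier at B3LYP-D3(BJ)/def2-SVP in the gas phase, in electronic energy, above the separated molecules. A single point with another functional on the same basis set gives a 7.3 kcal/mol barrier at PBE0-D3(BJ)/def2-SVP//B3LYP-D3(BJ)/def2-SVP in the gas phase, in electronic energy, above the separated molecules. A third functional, still on that basis set, brings a 10.1 kcal/mol barrier at ωB97X-D/def2-SVP//B3LYP-D3(BJ)/def2-SVP in the gas phase, in electronic energy, above the separated molecules. Keeping this third functional and changing the basis set yields a 13.1 kcal/mol barrier at ωB97X-D/def2-TZVP//B3LYP-D3(BJ)/def2-SVP in the gas phase, in electronic energy, above the separated molecules.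

Now the reaction energies, taken in the same order. The step as drawn carries a -35.9 kcal/mol reaction energy at B3LYP-D3(BJ)/def2-SVP in the gas phase, in electronic energy, between the separate, relaxed molecules of the two sides. The first single point brings a -41.6 kcal/mol reaction energy at PBE0-D3(BJ)/def2-SVP//B3LYP-D3(BJ)/def2-SVP in the gas phase, in electronic energy, between the separate, relaxed molecules of the two sides. With the second comes a -40.8 kcal/mol reaction energy at ωB97X-D/def2-SVP//B3LYP-D3(BJ)/def2-SVP in the gas phase, in electronic energy, between the separate, relaxed molecules of the two sides. The third has a -36.7 kcal/mol reaction energy at ωB97X-D/def2-TZVP//B3LYP-D3(BJ)/def2-SVP in the gas phase, in electronic energy, between the separate, relaxed molecules of the two sides.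

Each barrier from a single point can now be placed beside the one from the level at which the structures were found. For the first single point, set against B3LYP-D3(BJ)/def2-SVP, PBE0-D3(BJ)/def2-SVP//B3LYP-D3(BJ)/def2-SVP moves the barrier, counted from the separated molecules, by 0.2 kcal/mol: the two values count as about the same; both barriers are in electronic energy in the gas phase. For the second, set against B3LYP-D3(BJ)/def2-SVP, ωB97X-D/def2-SVP//B3LYP-D3(BJ)/def2-SVP raises the barrier, counted from the separated molecules, by 3.0 kcal/mol; both barriers are in electronic energy in the gas phase. And for the third, set against B3LYP-D3(BJ)/def2-SVP, ωB97X-D/def2-TZVP//B3LYP-D3(BJ)/def2-SVP raises the barrier, counted from the separated molecules, by 6.0 kcal/mol; both barriers are in electronic energy in the gas phase.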